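In `COC(=O)[C:5](=[CH2:9])[CH2:7][O:4][S@:6](=O)C(C)(C)C>>COC(=O)[C:5]([CH2:9][S:6](=O)(C(C)(C)C)=[O:4])=[CH2:7]`, the bond to be made is C9-S6 and the bond to be broken is C7-O4. As drawn, from left to right, this step is a [2,3] rearrangement of an allyl sulfinate to an allyl sulfone. The reactant `[CH2:9]=[C:5]([CH2:7][O:4][S@:6](=O)C(C)(C)C)C(=O)OC` is built around C5, which carries the methyl ester group, a double bond to the methylene end C9 and a single bond to the methylene carbon C7. C7 bears O4, and O4 links it to the sulfur atom S6. As drawn, S6 is a stereocentre: it carries O4, another oxygen joined by a double bond, and a tert-butyl group. Along with the two bonds named at the start, three drawn bonds change their order. C5-C7 rises to a double bond, C9-C5 drops to a single bond, and O4-S6 rises to a double bond. In the product `[CH2:7]=[C:5]([CH2:9][S:6](=O)(=[O:4])C(C)(C)C)C(=O)OC`, C7 is the methylene end, C9 is a methylene carbon between C5 and S6, and S6 bears C9, the tert-butyl group and two doubly bonded oxygens, with no configuration marked. Both barriers are electronic energies in the gas phase, counted from the reactant at its lowest located minimum, on geometries from B3LYP-D3(BJ)/def2-SVP. The barrier of this step: 33.2 kcal/mol at B3LYP/def2-SVP; 32.3 kcal/mol at B3LYP-D3(BJ)/def2-SVP; the move, -0.9 kcal/mol. In its class 98 steps are computed alike, median move -1.2 kcal/mol; between -2.2 kcal/mol and +0.3 kcal/mol fall eight of ten moves: this step lies inside that span. Here the allowance outweighs the class's median move, -1.2 kcal/mol; the class's median added to the barrier at B3LYP/def2-SVP estimates the barrier at B3LYP-D3(BJ)/def2-SVP for a next step computed alike, 1.5 kcal/mol being the allowance: it held in eight of ten or more of these steps. By themselves this step's two barriers differ by 0.9 kcal/mol; after the median is added the sum, 32.0 kcal/mol, stands 0.3 kcal/mol away, within the allowance. This step does not belong to the 98 steps counted.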